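`C[C:1]([CH:6]=[CH2:2])=[CH2:8].C/[CH:5]=[CH:3]/[N+](=O)[O-]`

Two carbon-carbon bonds have to be made: C2-C3 forms and C8-C5 forms, joining the two methylene ends of the diene `C[C:1]([CH:6]=[CH2:2])=[CH2:8]` to the two alkene carbons of the nitroalkene `C/[CH:5]=[CH:3]/[N+](=O)[O-]`. No bond breaks outright. C2-C6 drops to a single bond, C1-C8 drops to a single bond, C3-C5 drops to a single bond, and C6-C1 rises to a double bond. The product `C[C:1]1=[CH:6][CH2:2][C@H:3]([N+](=O)[O-])[C@@H:5](C)[CH2:8]1` is a cyclohexene that carries the nitro group on C3 and a methyl group on the neighbouring C5. At the saddle point the reacting atoms form a ring of six atoms, and the approach is endo. How high does this saddle point lie, and how does the answer depend on what is counted as the barrier? A convention comes first: barriers are counted from the separated molecules; unless something else is named they are given in electronic energy, in the gas phase, at ωB97M-V/def2-TZVP//B3LYP-D3(BJ)/def2-SVP. On these terms the calculation finds a barrier in electronic energy above the separated molecules at ωB97M-V/def2-TZVP//B3LYP-D3(BJ)/def2-SVP in the gas phase that comes to 17.2 kcal/mol. The kind of energy is varied next, with the vibrations taken from the optimised structures. With the zero-point term included, the result is a barrier in electronic energy with zero-point energy above the separated molecules at ωB97M-V/def2-TZVP//B3LYP-D3(BJ)/def2-SVP in the gas phase that comes to 18.9 kcal/mol. The thermal terms then lead to a barrier in enthalpy above the separated molecules at ωB97M-V/def2-TZVP//B3LYP-D3(BJ)/def2-SVP in the gas phase that comes to 18.1 kcal/mol. What does the step to free energy do? In the calculation, going from electronic energy to free energy (harmonic, 1 atm) at B3LYP-D3(BJ)/def2-SVP in the gas phase raises the barrier, counted from the separated molecules, by 15.0 kcal/mol, and the outcome is a barrier in free energy (harmonic, 1 atm) above the separated molecules at ωB97M-V/def2-TZVP//B3LYP-D3(BJ)/def2-SVP in the gas phase that comes to 32.2 kcal/mol. The treatment of low modes after Grimme places the entropy of every vibration between that of a harmonic oscillator and that of a free rotor, closer to the rotor the softer the vibration is, while zero-point energy and enthalpy stay harmonic. This treatment yields a barrier in free energy (low modes after Grimme, 1 atm) above the separated molecules at ωB97M-V/def2-TZVP//B3LYP-D3(BJ)/def2-SVP in the gas phase that comes to 32.6 kcal/mol. With the other standard state the same treatment gives a barrier in free energy (low modes after Grimme, 1 M) above the separated molecules at ωB97M-V/def2-TZVP//B3LYP-D3(BJ)/def2-SVP in the gas phase that comes to 30.7 kcal/mol. The level of theory is the next thing to vary, on unchanged geometries: the barrier in electronic energy above the separated molecules in the gas phase, always with the saddle point and the minima on both sides as optimised at B3LYP-D3(BJ)/def2-SVP, comes to 10.1 kcal/mol at B3LYP-D3(BJ)/def2-SVP, 16.2 kcal/mol at M06-2X/def2-TZVP, 18.5 kcal/mol at ωB97X-D/def2-TZVP and 17.2 kcal/mol at ωB97M-V/def2-TZVP. Against the level of the geometry itself, in electronic energy in the gas phase, the change from B3LYP-D3(BJ)/def2-SVP to M06-2X/def2-TZVP//B3LYP-D3(BJ)/def2-SVP raises the barrier, counted from the separated molecules, by 6.1 kcal/mol. Likewise, in electronic energy in the gas phase, the change from B3LYP-D3(BJ)/def2-SVP to ωB97X-D/def2-TZVP//B3LYP-D3(BJ)/def2-SVP raises the barrier, counted from the separated molecules, by 8.4 kcal/mol. The medium comes at the end. Going from the gas phase to a conductor-like polarizable continuum model of toluene at B3LYP-D3(BJ)/def2-SVP, in electronic energy, moves the barrier, counted from the separated molecules, by 0.1 kcal/mol, which counts as about the same. Going from the gas phase to a conductor-like polarizable continuum model of acetonitrile at B3LYP-D3(BJ)/def2-SVP, in electronic energy, moves the barrier, counted from the separated molecules, by 0.1 kcal/mol, which counts as about the same.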